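Question: which bonds change between the labelled atoms of `C[SiH:5](C)[C:9](c1cccnc1)=[O:1]>>C[SiH:5](C)[O:1][C:9]c1cccnc1`, and what does each reacting atom carry at either end?

Answer: in `C[SiH:5](C)[C:9](c1cccnc1)=[O:1]` the carbonyl carbon C9 carries O1, Si5 and a pyridine ring, and Si5 carries two methyl groups and one hydrogen. The step drawn here, read from left to right, is a 1,2-shift of silicon from carbon to oxygen in an acylsilane. The ring has six members, one of them nitrogen, and C9 stands on a ring carbon with one further ring carbon between it and that nitrogen. O1 is a terminal atom here, bound to C9 alone, and C9 lies between Si5 and O1, with no bond drawn between silicon and oxygen. Si5 passes from C9 to O1. Si5-C9 breaks, Si5-O1 forms, and C9-O1 drops to a single bond. In `C[SiH:5](C)[O:1][C:9]c1cccnc1` the chain of the three reacting atoms runs Si5, O1, C9, with O1 as the bridge between silicon and carbon. C9 is drawn there with two bonds only, one to O1 and one to the ring, and it bears no hydrogen.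

Each barrier stands above the reactant at its lowest located minimum; every structure stays as optimised in the gas phase; a solvent model changes the energy alone; barriers are told in electronic energy, at B3LYP-D3(BJ)/def2-SVP. This step's barrier is 36.9 kcal/mol in the gas phase and 37.5 kcal/mol in a conductor-like polarizable continuum model of toluene; the shift with the change of medium is +0.6 kcal/mol. In the class as counted, 105 steps, the median of the shifts is +0.5 kcal/mol, and +0.1 kcal/mol to +0.9 kcal/mol is the span of eight in ten; this step is one of the counted; it lies within that span. With a further step of the class in view, its barrier in the gas phase plus 0.5 kcal/mol stands for the one in the conductor-like model of toluene; the margin on that is 0.4 kcal/mol (so far does the span reach from its median); the margin tells how well the one medium's barrier can stand in for the other's, nothing on the continuum model's accuracy; the margin of this class is larger than half of its median shift (0.4 kcal/mol against 0.5 kcal/mol): in eight of ten counted steps the barrier shifts the same way, by +0.1 kcal/mol at one end and +0.9 kcal/mol at the other. Worked through for this step, 36.9 kcal/mol plus 0.5 kcal/mol equals 37.4 kcal/mol, and the calculation in the conductor-like model of toluene has 37.5 kcal/mol, and that leaves 0.1 kcal/mol, inside the margin; had nothing been added, 0.6 kcal/mol would lie between the two.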